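Look at the boron first in `CCC[B@H-:7](C)[N+:8](C)=[CH2:6]`. B7 carries a methyl group, a propyl group and the hydrogen H7, and it is joined to N8. What sits on N8? A methyl group, and the methylene end C6 through a double bond. You can also read off the formal charges: minus on boron, plus on nitrogen. H7 stands on B7, C6 stands on N8, and so you are looking at a chain running H7, B7, N8, C6.

Now take the whole step: `CCC[B@H-:7](C)[N+:8](C)=[CH2:6]>>CCC[B:7](C)[N:8](C)[CH3:6]`. What has to change in the drawing? H7-C6 forms, B7-H7 breaks, and C6-N8 drops to a single bond. In the product both formal charges are gone. The step drawn here, read from left to right, is a hydride shift from boron to carbon in the Lewis adduct of a borane and an imine. The step starts from the Lewis adduct of the borane and the imine, and the B-N bond stays; the saddle point and the path are computed here for that adduct alone, in the gas phase.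

Two questions stand open. How high is the saddle point between these two ends? And what becomes of that height when you quote it in another kind of energy?

For the energies, the level is ωB97M-V/def2-TZVP//B3LYP-D3(BJ)/def2-SVP in the gas phase, the energies are given in electronic energy and a barrier is counted from the reactant at its lowest located minimum, unless something else is named. Start with the bare electronic energy, where the climb comes out as a barrier of 28.7 kcal/mol in electronic energy above the reactant at its lowest located minimum at ωB97M-V/def2-TZVP//B3LYP-D3(BJ)/def2-SVP in the gas phase. What comes next? Zero-point energy, and there the step shows a barrier of 27.3 kcal/mol in electronic energy with zero-point energy above the reactant at its lowest located minimum at ωB97M-V/def2-TZVP//B3LYP-D3(BJ)/def2-SVP in the gas phase. Turn to enthalpy and you read a barrier of 27.1 kcal/mol in enthalpy above the reactant at its lowest located minimum at ωB97M-V/def2-TZVP//B3LYP-D3(BJ)/def2-SVP in the gas phase. And free energy? The saddle point carries a barrier of 27.9 kcal/mol in free energy (harmonic, 1 atm) above the reactant at its lowest located minimum at ωB97M-V/def2-TZVP//B3LYP-D3(BJ)/def2-SVP in the gas phase. What about the low modes? Here the saddle point carries a barrier of 27.5 kcal/mol in free energy (low modes after Grimme, 1 atm) above the reactant at its lowest located minimum at ωB97M-V/def2-TZVP//B3LYP-D3(BJ)/def2-SVP in the gas phase.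

One term remains. The standard state of a free energy for dissolved species is the reference concentration at which each species is counted, a fixed number of moles per litre in place of a fixed gas pressure. With that reference, the harmonic treatment gives a barrier of 27.9 kcal/mol in free energy (harmonic, 1 M) above the reactant at its lowest located minimum at ωB97M-V/def2-TZVP//B3LYP-D3(BJ)/def2-SVP in the gas phase. With the low modes treated as before, you reach a barrier of 27.5 kcal/mol in free energy (low modes after Grimme, 1 M) above the reactant at its lowest located minimum at ωB97M-V/def2-TZVP//B3LYP-D3(BJ)/def2-SVP in the gas phase.

Where does the step lead? The step shows a reaction energy that comes to -34.2 kcal/mol in electronic energy between the minima at the two ends of the path at B3LYP-D3(BJ)/def2-SVP in the gas phase. The path shows a reaction energy that comes to -33.9 kcal/mol in electronic energy between the minima at the two ends of the path at ωB97M-V/def2-TZVP//B3LYP-D3(BJ)/def2-SVP in the gas phase.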